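`C[O:4][C:2](=[O:9])/[CH:1]=N/O>>[O+:9]#[C-:2].C[O:4]/[CH:1]=N/O` Of the bonds that form or break in this loss of carbon monoxide, is it the bond between the carbonyl carbon and the methoxy oxygen of the ester group that has come furthest at the transition state?

As drawn, the reactant `C[O:4][C:2](=[O:9])/[CH:1]=N/O` is a methyl ester whose carbonyl carbon is attached to the carbon of an oxime group. The products are carbon monoxide, `[O+:9]#[C-:2]`, and `C[O:4]/[CH:1]=N/O`, in which the methoxy group sits on the oxime carbon. C1-O4 forms, while C2-C1 and C2-O4 break. In the calculation, where the path ends, the product molecules lie side by side in one complex.

Reactant end of the path, transition state, product end: in that order, the Wiberg orders (IAO basis, at B3LYP-D3(BJ)/def2-SVP) of the bonds that change: C1-O4 0.03, 0.53, 1.10; C2-C1 1.00, 0.86, 0.00; C2-O4 1.09, 0.45, 0.01; C2-O9 1.76, 2.17, 2.52. C2-O4 is the bond from the carbonyl carbon to the methoxy oxygen and C2-C1 the bond from that carbon to the oxime carbon; at the transition state C2-O4, which breaks, has gone through 59% of its change in bond order, the most among the bonds that form or break, and C2-C1, which breaks, through 14%, the least. A synchronicity of 1 would mean that the bonds that form or break (C1-O4, C2-C1 and C2-O4) have all gone through the same share of their change in bond order at the transition state; it is 0.67, and the bonds that only change their order are not counted in it.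

In e, and once more in the order reactant end of the path, transition state, product end, the labelled atoms bear these IAO charges, at B3LYP-D3(BJ)/def2-SVP: O9 -0.42, -0.21, -0.18; C2 0.50, 0.41, 0.18; C1 -0.07, 0.13, 0.19; O4 -0.32, -0.38, -0.31. O9 is the carbonyl oxygen of the ester group, the oxygen of the departing carbon monoxide, and C1 is the oxime carbon, which bears one hydrogen and is doubly bonded to nitrogen; the two largest shifts toward positive charge among the labelled atoms on the way to the transition state are O9's and C1's: 0.21 e and 0.20 e. The Wiberg orders of an atom's own changing bonds, summed at the reactant end of the path, then at the transition state, then at the product end: C1 (C1-O4 and C2-C1): 1.03, 1.39, 1.10, with its highest value at the transition state.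

For the passage of the methoxy oxygen O4 from the carbonyl carbon to the oxime carbon, through a three-membered ring of C1, C2 and O4 at the transition state, the calculation gives a barrier of 80.5 kcal/mol in electronic energy above the minimum at the reactant end of the path at ωB97M-V/def2-TZVP//B3LYP-D3(BJ)/def2-SVP in the gas phase.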